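`C/[N:3]=[CH:1]/[CH:4]=[C:7](/c1cccc([N+](=O)[O-])c1)[CH3:5]>>C[NH:3]/[CH:1]=[CH:4]\[C:7](c1cccc([N+](=O)[O-])c1)=[CH2:5]`

`C/[N:3]=[CH:1]/[CH:4]=[C:7](/C1CCCC1)[CH3:5]>>C[NH:3]/[CH:1]=[CH:4]\[C:7](C1CCCC1)=[CH2:5]`

One class holds both reactions shown: taken from left to right as drawn, either one is a [1,5] sigmatropic shift of hydrogen from a methyl group, cis to the imine carbon and facing the lone pair of nitrogen, to the nitrogen of a 1-azadiene, giving a dienamine.

The 3-nitrophenyl member and the cyclopentyl member share one chain of atoms, N3, C1, C4, C7 and C5, with a methyl group on N3. On the left-hand side of each reaction stands an imine: the double bond of N3 goes to C1, C1 is joined to C4, and C4 carries a carbon-carbon double bond to C7, where C5 hangs as a methyl carbon holding H5. On the right-hand side of each stands a dienamine, with its nitrogen N3 on C1 and with C5 as a methylene end.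

Both reactions make the same bond changes. The right-hand side has the new bond H5-N3, and H5-C5 is gone. C4-C1 rises to a double bond, and C5-C7 rises to a double bond. C1-N3 drops to a single bond, and C7-C4 drops to a single bond.

The one group that is changed stands on C7, on both sides of each reaction: a 3-nitrophenyl ring in the 3-nitrophenyl member, a cyclopentyl ring in the cyclopentyl member. C7 is itself an atom whose bonds change, so the group sits directly on the reacting chain, next to C4 and C5. The nitro group lies further off, at the meta position of its ring. The cyclopentyl group is a saturated ring of five carbons.

The same structures, those optimised at B3LYP-D3(BJ)/def2-SVP, are used at both levels; one definition serves both members: right-hand side less left-hand side, taken between the reactant and the product, each at its lowest located minimum; two reaction energies within 1.0 kcal/mol of each other are too close to call; otherwise the more negative one is named as the lower; only the level changes; the reaction energies stay electronic and in the gas phase.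

The 3-nitrophenyl member's reaction energy at B3LYP-D3(BJ)/def2-SVP amounts to 2.0 kcal/mol, the cyclopentyl member's to 4.3 kcal/mol: the 3-nitrophenyl member is lower in reaction energy by 2.3 kcal/mol.

The 3-nitrophenyl member has a reaction energy of 1.7 kcal/mol at B3LYP-D3(BJ)/def2-TZVP, the cyclopentyl member one of 4.4 kcal/mol: the 3-nitrophenyl member is lower in reaction energy by 2.7 kcal/mol.

On paper, the cyclopentyl member's reaction forwards and the 3-nitrophenyl member's backwards add up to an exchange, whose energy is the cyclopentyl member's reaction energy less the 3-nitrophenyl member's.

From B3LYP-D3(BJ)/def2-SVP to B3LYP-D3(BJ)/def2-TZVP, -0.3 kcal/mol is the shift of the 3-nitrophenyl member's reaction energy and +0.1 kcal/mol that of the cyclopentyl member's: the difference goes from +2.3 kcal/mol to +2.7 kcal/mol, a change of 0.4 kcal/mol.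

Within the class (161 counted pairs from 134 reactions), the median sizes are 0.4 kcal/mol for the shift of a reaction energy and 0.4 kcal/mol for the change of a difference; in eight pairs out of ten the change stays at 1.1 kcal/mol or less; a lower member is named at B3LYP-D3(BJ)/def2-SVP in 106 pairs; at B3LYP-D3(BJ)/def2-TZVP that member stays lower in 95, gives way in none, and the call is too close in 11; this pair was itself counted for the class.

For one more pair from the class, the difference at B3LYP-D3(BJ)/def2-SVP is kept as the estimate at B3LYP-D3(BJ)/def2-TZVP, with 1.1 kcal/mol either way covering eight cases out of ten; the lower member stays the lower in 95 of 106 pairs that can be ranked; for a single reaction energy the median shift, 0.4 kcal/mol, is not above the 0.4 kcal/mol by which a difference changes; whether either level is right in itself, these counts do not say.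

In this pair the difference changes by 0.4 kcal/mol, within the rule's 1.1 kcal/mol; the 3-nitrophenyl member stays the lower member, at B3LYP-D3(BJ)/def2-SVP and at B3LYP-D3(BJ)/def2-TZVP.

How often such an estimate holds was counted on some computed cases of the class; for further cases it may hold less often.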